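Of the bonds to be made and broken in `O=[C:5]=[CH:8]Br.CCO[CH:7]=[CH2:6]>>CCO[C@H:7]1[C:5](=O)[C@@H:8](Br)[CH2:6]1`, C8-C6 forms, C5-C7 forms, C8-C5 drops to a single bond and C7-C6 drops to a single bond; no bond breaks outright. The step drawn here, read from left to right, is a [2+2] cycloaddition of a ketene with an alkene to a cyclobutanone. The left-hand molecule is bromoketene, `O=[C:5]=[CH:8]Br`. Its C5 carries two double bonds, one to the oxygen and one to C8, and bears no hydrogen. C8, at the other end of that pair of double bonds, bears one bromine and one hydrogen. The right-hand molecule is ethyl vinyl ether, `[CH2:6]=[CH:7]OCC`. Its C7 is the alkene carbon that bears the ether oxygen and one hydrogen, and C6 is the methylene end of the alkene, with two hydrogens. The ethyl group stands on the oxygen, outside the list of bonds that change. The new connections pair the atoms as labelled: the ketene carbon C5 is joined to the oxygen-bearing C7, and the bromine-bearing C8 is joined to the methylene end C6. The product, `CCO[C@@H:7]1[CH2:6][C@H:8](Br)[C:5]1=O`, is a cyclobutanone whose four-membered ring of carbon atoms is closed by these two new bonds. In it, C5 is the ring ketone carbon and keeps its double bond to oxygen, C8 bears bromine and hydrogen, C7 bears the ethoxy group and hydrogen, and C6 is a ring methylene; the structure is drawn with a defined configuration at C7 and at C8. Counted from the separated molecules; in this class two molecules meet at the saddle point; all at B3LYP-D3(BJ)/def2-SVP in the gas phase, the geometries and harmonic frequencies too. The energy that vibrations keep at absolute zero, the zero-point energy, differs between starting point and saddle point: that difference is added. This reaction's barrier: 21.7 kcal/mol in electronic energy, 23.0 kcal/mol with zero-point energy; the correction is +1.3 kcal/mol. Four in five of 86 counted reactions of the class show a correction from +0.9 kcal/mol to +1.9 kcal/mol, median +1.4 kcal/mol. What to try on a further reaction of the class: add 1.4 kcal/mol, allow a margin of 0.5 kcal/mol; at least four cases in five stayed inside that. Here: 23.1 kcal/mol by the sum, 23.0 kcal/mol by the calculation: 0.1 kcal/mol apart, inside the margin.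

How often such an estimate holds was counted on some computed cases of the class; for further cases it may hold less often.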